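The question is which bonds change in the step `[H]/N=C1/CC[CH2:1][O:6]1>>[H][H].[H]/N=C1/CC[C-:1]=[O+:6]1` and what barrier the calculation gives for it.

C1 is a ring methylene carbon: it carries two hydrogens, H1a and H1b, and stands between the ring oxygen O6 and a further methylene group. The second bond of O6 runs to the ring carbon that carries the imine group, whose nitrogen bears one hydrogen. The reactant `[H]/N=C1/CC[CH2:1][O:6]1` is a five-membered ring of four carbons and one oxygen, with two methylene groups besides C1 and no formal charge as drawn. The steps of its class are taken from two public data sets and computed anew: those in which the same pattern of bonds between the same elements forms, breaks and changes in order.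

Two bonds break, C1-H1a and C1-H1b, both at the same carbon. One bond forms, H1a-H1b, between the two departing hydrogens, and it makes the hydrogen molecule `[H][H]`. At the saddle point C1, H1a and H1b form a three-membered ring, and C1-O6 lies outside it. The imine group, the carbon that carries it and the two other methylene groups take part in no bond change, and no bond of the five-membered ring breaks. New in the second product `[H]/N=C1/CC[C-:1]=[O+:6]1` is C1-O6, which rises to a double bond; C1 now bears no hydrogen and a formal negative charge, and O6 bears a formal positive charge.

The geometries come from B3LYP-D3(BJ)/def2-SVP; the barriers, electronic energies in the gas phase, count from the minimum at the reactant end of the path. At B3LYP/def2-SVP this step's barrier is 90.7 kcal/mol, at B3LYP-D3(BJ)/def2-SVP 90.0 kcal/mol: a move by -0.7 kcal/mol. Over 75 steps of the class, computed alike, that change has a median of -0.7 kcal/mol; its middle eight tenths run from -0.9 kcal/mol to -0.5 kcal/mol: this step lies inside that span. What to allow for on a next step of this class computed alike: 0.2 kcal/mol around the barrier at B3LYP/def2-SVP with the class's median added, as in eight of ten or more of these steps. For this step the sum is 90.0 kcal/mol and the barrier at B3LYP-D3(BJ)/def2-SVP 90.0 kcal/mol: 0.0 kcal/mol apart, within the allowance; with nothing added the two barriers lie 0.7 kcal/mol apart; this step is itself among the 75 steps counted.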